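`CC(=O)[N-:7]/[N+:4](C)=[N:1]/C(F)F.Br[C:3]#[CH:2]>>CC(=O)[N:7]1[N:4](C)[N:1](C(F)F)[CH:2]=[C:3]1Br`

`CC(=O)[N-:7]/[N+:4](C)=[N:1]/C(F)F.CS[C:3]#[CH:2]>>CS[C:3]1=[CH:2][N:1](C(F)F)[N:4](C)[N:7]1C(C)=O`

The two reactions shown share their class: either one, taken from left to right as drawn, is a 1,3-dipolar cycloaddition of an azimine to an alkyne.

The single change between the two reactions is the group on C3: a bromine atom in the bromo member, and a methylthio group, bound through sulfur, in the methylthio member. On the left-hand side of each member stand two separate molecules. One is the same open-chain azimine, with N7, N4 and N1 in a row: N7 carries the acetyl group and a formal negative charge, N4 a methyl group and a formal positive charge, N1 a difluoromethyl group, and N1-N4 is drawn double. The other is a terminal alkyne, with a triple bond C2-C3 and a hydrogen on C2. On the right-hand side of each member stands one molecule, with a five-membered ring of N7, N4, N1, C2 and C3. Two bonds are new on that side: N1-C2 and N7-C3 form, each joining an end of the nitrogen row to an alkyne carbon. No bond is broken as drawn: N1-N4 drops to a single bond, C2-C3 drops to a double bond, and the formal charges on N7 and N4 are gone. The changed group sits directly on C3, an atom whose bonds change: on the left-hand side it stands on the alkyne carbon at the end of the triple bond, and on the right-hand side on the ring carbon that holds the new N7-C3 bond and the C2-C3 double bond.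

Which member has the lower, that is the more negative, reaction energy is said only for differences above 1.0 kcal/mol; both reaction energies are defined alike: the difference between the separate, relaxed molecules of the two sides, with the left-hand side subtracted; the structures of reactants and products were optimised once, at B3LYP-D3(BJ)/def2-SVP, and both levels use them; the four reaction energies are electronic energies, computed for the gas phase. Taken at B3LYP-D3(BJ)/def2-SVP, the reaction energy is -71.1 kcal/mol in the bromo member's case and -70.3 kcal/mol in the methylthio member's: too close to call, the difference being 0.8 kcal/mol. For the reaction energy at B3LYP-D3(BJ)/def2-TZVP the calculation returns -61.9 kcal/mol for the bromo member and -59.6 kcal/mol for the methylthio member; the difference comes to 2.3 kcal/mol, and the lower value belongs to the bromo member. Subtracting the bromo member's reaction energy from the methylthio member's gives the energy of a formal exchange: the methylthio member's reaction forwards, the bromo member's backwards. Putting B3LYP-D3(BJ)/def2-TZVP in place of B3LYP-D3(BJ)/def2-SVP shifts the bromo member's reaction energy by +9.2 kcal/mol and the methylthio member's by +10.7 kcal/mol: the difference goes from +0.8 kcal/mol to +2.3 kcal/mol, a change of 1.5 kcal/mol. For this class the count runs over 570 pairs, which draw on 377 reactions: signs aside, the median is 9.5 kcal/mol for a reaction energy's shift and 1.1 kcal/mol for a difference's change, and 1.8 kcal/mol bounds the change in eight pairs out of ten; ranking is possible at B3LYP-D3(BJ)/def2-SVP for 447 pairs: at B3LYP-D3(BJ)/def2-TZVP the ranking comes out the same in 411, opposite in none, too close to call in 36; this pair was itself counted. If a further pair from the class is to be judged, the difference at B3LYP-D3(BJ)/def2-SVP is kept as the estimate at B3LYP-D3(BJ)/def2-TZVP, with 1.8 kcal/mol either way covering eight cases out of ten; the ranking is kept in 411 of 447 ranked pairs; the 1.1 kcal/mol of a difference compares with 9.5 kcal/mol for a reaction energy on its own: at least double; agreement between the two settings is counted; the accuracy of either level is a separate matter. This pair's own difference changes by 1.5 kcal/mol between the two settings, within the rule's 1.8 kcal/mol; at B3LYP-D3(BJ)/def2-SVP no lower member can be named, while at B3LYP-D3(BJ)/def2-TZVP the bromo member lies lower.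

How often such an estimate holds was counted on some computed cases of the class; for further cases it may hold less often.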